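`C/[N:7]=[C:9](\N)[CH:2](N)[C:1]#N`

N7-C1 and C2-C1 are the bonds to examine in `C/[N:7]=[C:9](\N)[CH:2](N)[C:1]#N>>C[N:7]([C:1]#N)/[C:9](N)=[CH:2]\N`: which is made, which is broken, and what stands at the reacting atoms? The class of this step gathers steps that start from one molecule, drawn from a public data set and recomputed at one level, in each of which, as here, a carbon-nitrogen bond forms, a carbon-carbon bond breaks, a carbon-carbon single bond becomes a double bond and a carbon-nitrogen double bond becomes a single bond. The class takes in which changing bonds share an atom and leaves out all else in a structure; in size the members go up to 10 non-hydrogen atoms.

The reactant is an open chain, and none of its atoms is drawn with a charge. C9 carries N7 through a double bond, an amino group, and C2 through a single bond. N7 bears a methyl group beside C9. C2 bears a hydrogen, another amino group and the cyano group, whose carbon is C1, triple-bonded to its own nitrogen. N7 and C1 are linked only through C9 and C2.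

N7-C1 forms and C2-C1 breaks: C1 exchanges C2 for N7 as its partner. C2-C9 rises to a double bond and C9-N7 drops to a single bond. At the saddle point the reacting atoms N7, C1, C2 and C9 form a ring of four atoms. New in the product are a cyano group on N7, which now bears three carbons, and a carbon-carbon double bond with an amino group on each of its carbons, C2 keeping its hydrogen as well.

In this class one molecule passes through the saddle point; level, geometries and harmonic frequencies: B3LYP-D3(BJ)/def2-SVP, gas phase; both barriers count from the minimum at the reactant end of the path. A barrier with zero-point energy is the electronic barrier plus the change in the energy that vibrations retain at absolute zero. A correction of -1.6 kcal/mol leads from this step's barrier of 62.4 kcal/mol in electronic energy to 60.8 kcal/mol with zero-point energy. Counted over 281 of the class's steps, the correction has a median of -2.1 kcal/mol; the middle four fifths reach from -3.2 kcal/mol to -1.4 kcal/mol; the step told here lies inside that range. With 2.1 kcal/mol taken off, the electronic barrier met the barrier with zero-point energy within 1.1 kcal/mol in at least four of five counted steps; the same serves for a further step of the class. 62.4 kcal/mol less 2.1 kcal/mol leaves 60.3 kcal/mol; computed: 60.8 kcal/mol; the gap, 0.5 kcal/mol, lies inside the margin.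

How often such an estimate holds was counted on some computed cases of the class; for further cases it may hold less often.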